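`C[C:2](C)=[N+:3]=[N-:1].c1cncc(C[C:4]#[CH:9])c1`

Student: What actually happens, bond by bond, when this diazo compound meets this alkyne?

Tutor: The bonds to make are C2-C9 and N1-C4, and the labels sit on the reaction as drawn: `C[C:2](C)=[N+:3]=[N-:1].c1cncc(C[C:4]#[CH:9])c1>>C[C:2]1(C)[N:3]=[N:1][C:4](Cc2cccnc2)=[CH:9]1`. Nothing is drawn as breaking outright. C2-N3, drawn double on the left, drops to a single bond, and C9-C4, drawn triple on the left, becomes a double bond on the right.

Let us take the structures slowly, atom by atom. C2 carries two methyl groups and is joined to N3, and N3 is joined to N1. N3 bears the formal positive charge and N1 the formal negative one, while the product has no formal charges at all. In the alkyne, C9 is the end carbon with its hydrogen, and C4 carries the methylene group that leads to the six-membered ring with one nitrogen in it. On the right, C2, N3, N1, C4 and C9 make a five-membered ring. C2 there has four single bonds: two to its methyl groups, one to N3 and one to C9. C9 keeps its hydrogen, and C4 keeps its methylene group and gains N1 as a neighbour.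

As drawn, from left to right, this step is a 1,3-dipolar cycloaddition of a diazo compound to an alkyne.

Two conventions will help us read the path. For the energies, unless something else is named, an energy here is an electronic energy at B3LYP-D3(BJ)/def2-SVP in the gas phase and a barrier is counted from the complex of the two partners. For the bonds, the charges are IAO charges and the bond orders are of Wiberg's kind, in the IAO basis.

Now put your eye on the pair C2 and C9 and the pair N1 and C4. 3% of the way along the stretch of the path in which the bonds change, the electronic energy at B3LYP-D3(BJ)/def2-SVP in the gas phase lies 12.6 kcal/mol above the complex of the two partners; C2-C9 measures 2.57 Å (bond order 0.07), N1-C4 measures 2.64 Å (0.06).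

Where does the transition state lie? The transition state comes at 29% of the stretch of the path in which the bonds change.

How high does it stand? The calculation puts it at a barrier of 18.0 kcal/mol at B3LYP-D3(BJ)/def2-SVP in the gas phase, in electronic energy, above the complex of the two partners, beside a barrier of 18.7 kcal/mol at ωB97M-V/def2-TZVP//B3LYP-D3(BJ)/def2-SVP in the gas phase, in electronic energy, above the complex of the two partners.

How far have the bond changes come there? Judged by how far the bond changes have come at the transition state, 25% on average (under 40% early, over 60% late), the transition state is early; the per cent of the stretch says where it lies on the way, which is another measure.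

Along the path the bonds change in one stage.

Keep your eye on C2, C9, N1 and C4 past the transition state. 50% of the way along the stretch of the path in which the bonds change, the electronic energy at B3LYP-D3(BJ)/def2-SVP in the gas phase lies 11.0 kcal/mol above the complex of the two partners; C2-C9 measures 1.98 Å (bond order 0.61), N1-C4 measures 2.18 Å (0.47). From the point at 50% of that stretch the energy has 59.5 kcal/mol yet to fall to the minimum at the product end of the path. The step as a whole has a reaction energy of -48.5 kcal/mol at B3LYP-D3(BJ)/def2-SVP in the gas phase, in electronic energy, between the minima at the two ends of the path.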